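`CCC(=O)[N-:2][N+:1](C)=[CH2:5].OC[C:6]#[CH:8]>>CCC(=O)[N:2]1[N:1](C)[CH2:5][C:6](CO)=[CH:8]1`

`CCC(=O)[N-:2][N+:1](C)=[CH2:5].C[C:6]#[CH:8]>>CCC(=O)[N:2]1[N:1](C)[CH2:5][C:6](C)=[CH:8]1`

One class holds both reactions shown: taken from left to right as drawn, either one is a 1,3-dipolar cycloaddition of an azomethine imine to an alkyne.

Same in both reactions: the azomethine imine on the left-hand side, with a methyl group and the methylene end C5 on the positive N1, and a propanoyl group on the negative N2. Its partner on that side is a terminal alkyne, C6 triple-bonded to C8. In the hydroxymethyl member C6 carries a hydroxymethyl group; in the methyl member it carries a methyl group. That is the one group that differs. The right-hand side of each reaction is a single molecule, a five-membered ring running N2, N1, C5, C6, C8 and back to N2. It has two bonds that the left-hand side lacks: C5-C6 and N2-C8. No bond is gone outright and no atom leaves: C5-N1 drops to a single bond, and C6-C8 is a double bond where the left-hand side has a triple one. Both formal charges are gone, with N1 and N2 neutral in the ring. On both sides the varied group is attached directly to C6, an atom whose bonds change; in the ring, that places it next to C5 and C8. The oxygen of the hydroxymethyl member is one carbon removed from C6.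

A reaction energy is, for both members, the difference between the separate, relaxed molecules of the two sides, left-hand side subtracted from right-hand side; structures are not part of the comparison: reactants and products are those optimised at B3LYP-D3(BJ)/def2-SVP for both levels; lower means more negative or less positive, and a lower member is named only where the two differ by more than 1.0 kcal/mol; the four reaction energies are electronic energies, computed for the gas phase.

The hydroxymethyl member has a reaction energy of -67.2 kcal/mol at B3LYP-D3(BJ)/def2-SVP, the methyl member one of -61.2 kcal/mol: the hydroxymethyl member is lower in reaction energy by 6.0 kcal/mol.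

The reaction energies at B3LYP-D3(BJ)/def2-TZVP are -58.9 kcal/mol (the hydroxymethyl member) and -53.6 kcal/mol (the methyl member); the two differ by 5.3 kcal/mol, with the hydroxymethyl member the lower.

The difference, the methyl member's reaction energy less the hydroxymethyl member's, is what a formal exchange would cost or give: the methyl member's reaction forwards together with the hydroxymethyl member's backwards.

On going from B3LYP-D3(BJ)/def2-SVP to B3LYP-D3(BJ)/def2-TZVP the reaction energy of the hydroxymethyl member shifts by +8.3 kcal/mol, the one of the methyl member by +7.6 kcal/mol; the difference reads +6.0 kcal/mol at B3LYP-D3(BJ)/def2-SVP and +5.3 kcal/mol at B3LYP-D3(BJ)/def2-TZVP and so changes by 0.7 kcal/mol.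

Within the class (263 counted pairs from 257 reactions), one reaction energy shifts by 9.1 kcal/mol and a pair's difference by 0.4 kcal/mol (median sizes); in eight pairs out of ten the difference changes by 0.8 kcal/mol at most; for the 197 pairs that can be ranked at B3LYP-D3(BJ)/def2-SVP, the ranking at B3LYP-D3(BJ)/def2-TZVP is the same in 189, reversed in none and too close to call in 8; this pair is one of the pairs counted for the class.

On a further pair from this class, the difference at B3LYP-D3(BJ)/def2-SVP serves as the estimate at B3LYP-D3(BJ)/def2-TZVP, to within 0.8 kcal/mol eight times out of ten; of the 197 ranked pairs the ranking survives in 189; single reaction energies are shifted at least twice as much, 9.1 kcal/mol against 0.4 kcal/mol in the median; the counts compare one setting with the other and give no verdict on either level.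

This pair: a change of 0.7 kcal/mol in the difference, within the 0.8 kcal/mol that covers eight pairs in ten; at B3LYP-D3(BJ)/def2-SVP as at B3LYP-D3(BJ)/def2-TZVP, the lower reaction energy belongs to the hydroxymethyl member.

How often such an estimate holds was counted on some computed cases of the class; for further cases it may hold less often.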